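Take the drawing first, and ask which groups sit on the reacting atoms: `Fc1ccc([C@H:2]([CH:6]=[CH2:8])[O:1][C:7](C(Cl)(Cl)Cl)=[NH:3])cc1>>Fc1ccc(/[CH:2]=[CH:6]/[CH2:8][NH:3][C:7](C(Cl)(Cl)Cl)=[O:1])cc1`. As drawn, from left to right, this step is a [3,3]-sigmatropic rearrangement of an allylic imidate to an amide (the Overman type).

What sits on C2 in the reactant? You find one hydrogen, a para-fluorophenyl ring, O1 and the vinyl group made of C6 and C8. C2 is a stereocentre, drawn with a defined configuration. And what is O1 joined to? It is joined to C7, which bears a trichloromethyl group and a double bond to N3, and N3 carries one hydrogen. C8 is the methylene end of the vinyl group, with two hydrogens and no substituent. The reactant is therefore an allylic trichloroacetimidate, with the aryl ring on the carbon that holds the oxygen.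

What is the product? It is a trichloroacetamide whose nitrogen carries a para-fluorocinnamyl group. C2 is no stereocentre there: it is an alkene carbon with one hydrogen and the aryl ring, and the alkene is drawn trans.

Which bonds change, then? N3-C8 forms and O1-C2 breaks. At the imidate carbon, C7-O1 rises to a double bond and N3-C7 drops to a single bond. Along the allyl chain, C2-C6 rises to a double bond and C6-C8 drops to a single bond.

As its zero a barrier has the reactant at its lowest located minimum; the barriers told here are electronic energies, all at B3LYP-D3(BJ)/def2-SVP; every structure stays as optimised in the gas phase; a solvent model changes the energy alone. For this step the calculation gives a barrier of 24.8 kcal/mol in the gas phase and of 22.9 kcal/mol in a conductor-like polarizable continuum model of toluene, and the shift is -1.9 kcal/mol. Across the 395 steps counted in this class, the shift of the barrier has -1.0 kcal/mol as its median and -1.7 kcal/mol to -0.2 kcal/mol as the span of eight in ten; this step is one of the counted; it lies below that span. As for a further step of this class, the barrier in the gas phase less 1.0 kcal/mol serves as the estimate of the one in the conductor-like model of toluene, plus or minus 0.8 kcal/mol, the farthest that the span runs from its median; the margin takes up the spread of the shift: how near a continuum model comes to a real solvent is another matter; with 0.8 kcal/mol of margin on 1.0 kcal/mol, eight cases of ten share the sign of the shift, while its size runs from -1.7 kcal/mol to -0.2 kcal/mol. This step's barrier by the rule is 24.8 kcal/mol less 1.0 kcal/mol, which is 23.8 kcal/mol; the barrier computed in the conductor-like model of toluene is 22.9 kcal/mol; the two lie 0.9 kcal/mol apart, outside the margin; the barrier in the gas phase, left as it is, lies 1.9 kcal/mol from the value computed in the conductor-like model of toluene. The path computed for this step runs through the chair saddle point. On the same geometries the more reliable ωB97M-V/def2-TZVP gives this step a gas-phase barrier of 32.0 kcal/mol.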